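My notes quote several barriers for one saddle point, so which number is the barrier?

Begin with the bonds that have to break, in the reaction as drawn: `C[n:3]1[n:9][n:5][c:8](-c2ccc(C(F)(F)F)o2)[n:2]1>>C[N-:3][N+:2]#[C:8]c1ccc(C(F)(F)F)o1.[N:9]#[N:5]`. Two ring bonds break, C8-N5 and N3-N9. Atoms N9 and N5 leave as dinitrogen. In the other product, N3 bears the methyl group and a negative formal charge, N2 bears a positive formal charge, and C8 bears the furan ring with its trifluoromethyl group. C8-N2 is drawn there as a triple bond.

As drawn, from left to right, this step is a loss of dinitrogen from a 2,5-disubstituted tetrazole to a nitrile imine.

Now to your question, which splits into smaller ones. How high does the saddle point stand above the tetrazole? Which way does the number move as each term of the energy comes in? Does the standard state change it? And where does the step end? Your notes can hold several numbers for one saddle point, each belonging to its own kind of energy.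

What follows is electronic energy at ωB97M-V/def2-TZVP on geometries from B3LYP-D3(BJ)/def2-SVP in the gas phase wherever nothing else is named, with each barrier counted from the reactant at its lowest located minimum. The tetrazole faces a 52.4 kcal/mol barrier in electronic energy above the reactant at its lowest located minimum at ωB97M-V/def2-TZVP//B3LYP-D3(BJ)/def2-SVP in the gas phase.

Zero-point energy is the vibrational energy that a molecule keeps even in its lowest vibrational state. With that term included, the tetrazole faces a 48.6 kcal/mol barrier in electronic energy with zero-point energy above the reactant at its lowest located minimum at ωB97M-V/def2-TZVP//B3LYP-D3(BJ)/def2-SVP in the gas phase. Put as a shift, going from electronic energy to electronic energy with zero-point energy at B3LYP-D3(BJ)/def2-SVP in the gas phase lowers the barrier, counted from the reactant at its lowest located minimum, by 3.8 kcal/mol.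

Next comes a 49.3 kcal/mol barrier in enthalpy above the reactant at its lowest located minimum at ωB97M-V/def2-TZVP//B3LYP-D3(BJ)/def2-SVP in the gas phase. For that kind of energy, going from electronic energy to enthalpy at B3LYP-D3(BJ)/def2-SVP in the gas phase lowers the barrier, counted from the reactant at its lowest located minimum, by 3.1 kcal/mol.

Free energy is the next stop, and here the step has a 47.6 kcal/mol barrier in free energy (harmonic, 1 atm) above the reactant at its lowest located minimum at ωB97M-V/def2-TZVP//B3LYP-D3(BJ)/def2-SVP in the gas phase. The treatment of the low modes is the next thing to vary, which gives a 47.9 kcal/mol barrier in free energy (low modes after Grimme, 1 atm) above the reactant at its lowest located minimum at ωB97M-V/def2-TZVP//B3LYP-D3(BJ)/def2-SVP in the gas phase.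

The standard state comes at the end of this road. Keeping the harmonic treatment, the step has a 47.6 kcal/mol barrier in free energy (harmonic, 1 M) above the reactant at its lowest located minimum at ωB97M-V/def2-TZVP//B3LYP-D3(BJ)/def2-SVP in the gas phase. Keeping the treatment of the low modes, it has a 47.9 kcal/mol barrier in free energy (low modes after Grimme, 1 M) above the reactant at its lowest located minimum at ωB97M-V/def2-TZVP//B3LYP-D3(BJ)/def2-SVP in the gas phase.

So where does the step lead? The calculation gives a 22.1 kcal/mol reaction energy in electronic energy between the minima at the two ends of the path at B3LYP-D3(BJ)/def2-SVP in the gas phase. The step shows a 24.2 kcal/mol reaction energy in electronic energy between the minima at the two ends of the path at ωB97M-V/def2-TZVP//B3LYP-D3(BJ)/def2-SVP in the gas phase.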